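In `C[C:4]#[CH:1].c1coc(O[BH:2]Oc2ccco2)c1>>C/[CH:4]=[CH:1]/[B:2](Oc1ccco1)Oc1ccco1`, C1-B2 and C4-H2 have to form and B2-H2 has to break, while C1-C4, drawn triple on the left, is drawn double on the right.

As drawn, from left to right, this step is a hydroboration of an alkyne by a free monomeric borane, boron and hydrogen adding to one side over four centres.

Partner A is `[CH:1]#[C:4]C`, which bears C1 and C4, and partner B is `[BH:2](Oc1ccco1)Oc1ccco1`, which bears B2 and H2. C1 carries a hydrogen and C4 carries a methyl group. B2 carries H2 and two oxygen atoms. Each of those oxygens leads on to a five-membered ring that holds an oxygen of its own.

Do these bonds change in one stage or in several, and which of them moves ahead on the path? Along the path the bonds change in one stage. Along the path C1-B2 changes before C4-H2, and along the path C1-B2 changes before B2-H2.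

What do the three bonds look like at the saddle point? The optimised structure has lengths of 1.70 Å for C1-B2 and 1.71 Å for C4-H2 and 1.26 Å for B2-H2 at the transition state. For comparison, the ends of the path have B2-H2 at 1.19 Å at the reactant end of the path, C1-B2 at 1.55 Å at the product end of the path and C4-H2 at 1.10 Å.

How far has each bond come by then, and where does the saddle point lie between the two ends? Bond orders are Wiberg bond orders in the IAO basis and charges are IAO charges, at B3LYP-D3(BJ)/def2-SVP. C1-B2 has covered 60% of the way to its product bond order at the transition state, while C4-H2 has covered 19% of the way to its product bond order. B2-H2 has covered 28% of the way to its product bond order. The three forming and breaking bonds have made 36% of their change in bond order on average, and this is an early transition state.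

Which partner gives electrons as the new bonds take shape? In the calculation, partner A has given up 0.28 e of charge at the transition state, and partner B has taken up 0.28 e of charge at the transition state.

What does it cost to bend each partner into the shape it has at the saddle point, and what comes back once the two interact? Energies are given in free energy (low modes after Grimme, 1 atm) at ωB97M-V/def2-TZVP//B3LYP-D3(BJ)/def2-SVP in the gas phase and a barrier is counted from the separated molecules, unless something else is named. For the bending, the calculation finds that the electronic distortion energy of partner B at B3LYP-D3(BJ)/def2-SVP in the gas phase, 32.4 kcal/mol, is larger than that of partner A, 10.2 kcal/mol. The 10.2 kcal/mol of electronic energy to distort partner A, the 32.4 kcal/mol of electronic energy to distort partner B and the electronic interaction energy of -24.3 kcal/mol between them add up to the barrier of 18.3 kcal/mol in electronic energy above the separated molecules at B3LYP-D3(BJ)/def2-SVP in the gas phase.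

How high is the barrier in free energy? The step has a barrier of 33.0 kcal/mol in free energy (low modes after Grimme, 1 atm) above the separated molecules at ωB97M-V/def2-TZVP//B3LYP-D3(BJ)/def2-SVP in the gas phase.

And where does the step end? Its two sides are separated by a reaction energy of -33.9 kcal/mol in free energy (low modes after Grimme, 1 atm) between the separate, relaxed molecules of the two sides at ωB97M-V/def2-TZVP//B3LYP-D3(BJ)/def2-SVP in the gas phase.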